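What could the forecaster see, and what not? It saw the reactant `C/[CH:8]=[C:6](\N)[C:7](=O)[C@H:3](C)N` and the product `C[C@H:8]([C:6](N)=[C:7]=O)[C@H:3](C)N`, the list of bonds that change, and the method and medium that were to be used. It saw no energy, no distance and no bond order from the calculation.

What do the drawings say by themselves? In the reactant, C3 carries a methyl group and an amino group and is bonded to the carbonyl carbon C7. C7 is bonded to C6, which bears the second amino group, and C6 is joined by a double bond to C8, the alkene carbon with a methyl group. In the product, C3 is attached to C8. The bond C3-C7 breaks and the bond C3-C8 forms. C6-C8 drops to a single bond and C7-C6 rises to a double bond, so that C7 ends with two double bonds, one to oxygen and one to C6. The reacting atoms C3, C7, C6 and C8 form a ring of four atoms at the transition state.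

How high did the forecaster think the barrier would be? The forecaster pictured a saturated carbon shifting across a conjugated unit of three atoms. It reasoned that such a shift would have no easy pericyclic route, whether the migrating carbon kept its configuration or inverted it. The amino groups on C3 and C6 were expected to give some support to the migrating carbon and to the growing cumulated system, but the forecaster judged that this would not alter the unfavourable character of the transfer. A high barrier was therefore expected.

Where did it think the saddle point would lie? The forecaster argued that the step should cost energy, in the mistaken belief that delocalisation of the amino lone pair into the carbonyl group would be given up (neither amino lone pair reaches the carbonyl, and the amino group on C6 donates towards C8 instead). It inferred that the transition state would be late. The new bond to C8 should then be the shorter of the two partial bonds, and the forecaster thought that both would be long.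

Now to the computed geometry. The bond that is given up starts from a C3-C7 distance of 1.54 Å at the reactant end of the path. The optimised saddle point has a C3-C7 distance of 2.33 Å at the transition state. On this distance, the forecast of 2.20 Å for C3-C7 is 0.13 Å shorter than the calculated value and counts as a hit.

What of the new bond? The same structure shows a C3-C8 distance of 2.41 Å, and the path ends with a C3-C8 distance of 1.55 Å at the product end of the path. The blind forecast of 2.10 Å for C3-C8 at the transition state is 0.31 Å shorter than the calculated value. Side by side, C3-C7 at the transition state, 2.33 Å, is shorter than C3-C8, 2.41 Å. The guess that the new bond would be the shorter of the two does not hold.

How high is the climb? For the convention, what follows is electronic energy at ωB97M-V/def2-TZVP on geometries from B3LYP-D3(BJ)/def2-SVP in the gas phase wherever nothing else is named, with each barrier counted from the minimum at the reactant end of the path. The calculation gives a barrier in electronic energy above the minimum at the reactant end of the path at ωB97M-V/def2-TZVP//B3LYP-D3(BJ)/def2-SVP in the gas phase that comes to 88.0 kcal/mol. As to this height, the blind forecast of 57.0 kcal/mol for the barrier in electronic energy above the minimum at the reactant end of the path at ωB97M-V/def2-TZVP//B3LYP-D3(BJ)/def2-SVP in the gas phase lies 31.0 kcal/mol under the calculated value. Across the whole step there is a reaction energy of 19.7 kcal/mol in electronic energy between the minima at the two ends of the path at ωB97M-V/def2-TZVP//B3LYP-D3(BJ)/def2-SVP in the gas phase.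

How far have the bonds come at the saddle point? A word on definitions: bond orders are Wiberg bond orders in the IAO basis and charges are IAO charges, at B3LYP-D3(BJ)/def2-SVP. The four-atom ring has a bond order of 0.30 for C3-C7 at the transition state and a bond order of 0.33 for C3-C8. Along its other two edges stand a bond order of 1.41 for C7-C6 and a bond order of 1.23 for C6-C8. In terms of progress, C3-C7 has made 69% of its change in bond order, while C3-C8 has made 34% of its change in bond order. At the transition state, C3-C7 is further along than C3-C8. The structure carries a synchronicity of 0.66 at the transition state, and the path has a single stage.

Where, then, does the saddle point stand between the two ends? The two forming and breaking bonds have made 51% of their change in bond order on average at the transition state. Regarding the position, the blind forecast that the transition state would be late does not hold: the saddle point is central.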